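Notes to self: one rearrangement, two groups on one carbon. The 2-pyridyl member as drawn: `CO[C:2]([O:5][C@H:9](c1ccccn1)[CH:4]=[CH2:7])=[CH2:8]>>CO[C:2](=[O:5])[CH2:8][CH2:7]/[CH:4]=[CH:9]\c1ccccn1`. The other member is `CCOC(=O)[C@H:9]([CH:4]=[CH2:7])[O:5][C:2](OC)=[CH2:8]`, with an ethoxycarbonyl group in place of the 2-pyridyl group. In both, C2 carries a methoxy group and a double bond to C8. O5 joins C2 to C9. C9 carries a hydrogen, the varied group and a vinyl group made of C4 and C7. C8-C7 forms and O5-C9 breaks. C2-O5 rises to a double bond and C9-C4 rises to a double bond. C8-C2 drops to a single bond, and C4-C7 drops to a single bond. The varied group sits directly on C9, an atom that loses a bond.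

The forecaster pictured a polarized transition state with positive allylic character on C9, C4 and C7 as O5-C9 stretched. A group on C9 that could delocalize that charge should bring the barrier down, and one that withdrew electrons from C9 should push it up. The forecaster judged the 2-pyridyl group to be a conjugating aryl group that would stabilize C9. It thought the ethoxycarbonyl group would destabilize the positive character there. The forecaster expected the 2-pyridyl member to have the lower barrier, and it guessed a size for the gap.

Unless something else is named, an energy here is an electronic energy at ωB97M-V/def2-TZVP on geometries from B3LYP-D3(BJ)/def2-SVP in the gas phase and a barrier is counted from the reactant at its lowest located minimum. On the order of the two barriers, the blind forecast that the 2-pyridyl member would have the lower barrier does not hold: the barrier in electronic energy above the reactant at its lowest located minimum at ωB97M-V/def2-TZVP//B3LYP-D3(BJ)/def2-SVP in the gas phase for the 2-pyridyl member, 28.1 kcal/mol, is higher than that for the ethoxycarbonyl member, 26.2 kcal/mol. The blind forecast of 3.0 kcal/mol for the gap by which the 2-pyridyl member would lie below the other, both barriers taken in electronic energy above the reactant at its lowest located minimum at ωB97M-V/def2-TZVP//B3LYP-D3(BJ)/def2-SVP in the gas phase, came out 4.9 kcal/mol too large. Going from the 2-pyridyl group to the ethoxycarbonyl group on C9, the barrier in electronic energy above the reactant at its lowest located minimum at ωB97M-V/def2-TZVP//B3LYP-D3(BJ)/def2-SVP in the gas phase of the ethoxycarbonyl member lies 1.9 kcal/mol below that of the 2-pyridyl member.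

Now the saddle points. At each, the reacting atoms form a ring of six atoms, a boat. In the ethoxycarbonyl member the carbonyl group on C9 is s-cis, its oxygen on the same side of its bond to C9 as the forming double bond C9-C4. The bond orders are of Wiberg's kind, in the IAO basis, at B3LYP-D3(BJ)/def2-SVP.

The varied group sits on C9. The bond to ask about next is O5-C9, and with it the new bond at the other end of the ring. The calculation has C8-C7 at 2.73 Å and O5-C9 at 1.88 Å at the transition state of the 2-pyridyl member, and it has C8-C7 at 2.69 Å and O5-C9 at 1.86 Å at the transition state of the ethoxycarbonyl member. The two members are about the same in the O5-C9 distance, the share of its change in bond order that C8-C7 has made and the share of its change in bond order that O5-C9 has made, all at the transition state. Looking at the bond being made, C8-C7 at the transition state of the 2-pyridyl member, 2.73 Å, is longer than that bond at the transition state of the ethoxycarbonyl member, 2.69 Å. At the transition state of the 2-pyridyl member, C8-C7 is less advanced than O5-C9, and O5-C9 is further along than C8-C7 at the transition state of the ethoxycarbonyl member. For the position along the path, the transition state is early in both members.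

At the end of the path, the reaction energy in electronic energy between the reactant and the product, each at its lowest located minimum at ωB97M-V/def2-TZVP//B3LYP-D3(BJ)/def2-SVP in the gas phase for the ethoxycarbonyl member, -40.2 kcal/mol, is lower than that for the 2-pyridyl member, -36.5 kcal/mol. One last look at the barriers: the barrier in electronic energy above the reactant at its lowest located minimum at B3LYP-D3(BJ)/def2-SVP in the gas phase for the ethoxycarbonyl member, 19.5 kcal/mol, is lower than that for the 2-pyridyl member, 20.8 kcal/mol.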